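`O=C1CC[N+:7](=[CH2:1])[N-:5]1.CN(C)C(=O)[C:2]#[CH:8]`

Start with the bonds: which have to be made and which broken, among the labelled atoms C1, N7, N5, C2 and C8? You read that off the reaction as drawn: `O=C1CC[N+:7](=[CH2:1])[N-:5]1.CN(C)C(=O)[C:2]#[CH:8]>>CN(C)C(=O)[C:2]1=[CH:8][N:5]2C(=O)CC[N:7]2[CH2:1]1`. The step drawn here, read from left to right, is a 1,3-dipolar cycloaddition of an azomethine imine to an alkyne. Take the left side. What is the azomethine imine made of? You have a five-membered ring of N5, N7, two methylene carbons and a carbonyl carbon. N5 carries the negative formal charge and is bonded to the carbonyl carbon. N7 carries the positive formal charge and holds C1, a methylene end, by a double bond. And its partner? That is the alkyne, with C2 and C8 joined by a triple bond; C2 bears the dimethylamide group, and C8 bears one hydrogen. On the right you have one molecule, with two five-membered rings sharing the N5-N7 bond. What is new? Two bonds form, C1-C2 and N5-C8, and they close the ring of C1, C2, C8, N5 and N7. What is gone? The C1-N7 double bond drops to a single bond, and C2-C8 drops from a triple to a double bond. The formal charges are gone as well: N5 and N7 each have three single bonds in the product.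

Each reaction energy is taken between the separate, relaxed molecules of the two sides; electronic energies in the gas phase are used throughout; both levels are run on one set of geometries, from B3LYP-D3(BJ)/def2-SVP. For this step the calculation gives a reaction energy of -64.4 kcal/mol at B3LYP-D3(BJ)/def2-SVP and of -61.9 kcal/mol at ωB97M-V/def2-TZVP, a shift of +2.5 kcal/mol. Among the 137 steps counted for this class, the same change of level shifts the reaction energy by +1.7 kcal/mol in the median, by +0.7 kcal/mol to +2.8 kcal/mol in eight of ten; this step is among those counted and lies inside that span. With a further step of this class in hand, add 1.7 kcal/mol to its reaction energy at B3LYP-D3(BJ)/def2-SVP to estimate the one at ωB97M-V/def2-TZVP, give or take 1.1 kcal/mol, that span's farthest reach from its median; the margin is on the shift between the two levels alone, not on how accurate either level is. For this step the rule yields -64.4 kcal/mol plus 1.7 kcal/mol, that is -62.7 kcal/mol; the value computed at ωB97M-V/def2-TZVP is -61.9 kcal/mol; the difference, 0.8 kcal/mol, is inside the margin.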